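The forecaster's first thought on seeing the structures would go to the four-membered ring. The step as drawn is `CC[C@@:7]1(C2CC2)[CH2:6][C:3](=O)[O:2]1>>CC[C:7](C1CC1)=[CH2:6].O=[C:3]=[O:2]`. As drawn, from left to right, this step is a loss of carbon dioxide from a beta-lactone ([2+2] cycloreversion to an alkene).

In the labelled reactant the ring runs from C7 to C6, on to C3, then to O2 and back to C7. C7 bears an ethyl group and a cyclopropyl group, C6 is a methylene carbon, and C3 carries the carbonyl oxygen. Two bonds break, C6-C3 and C7-O2, and these stand opposite each other in the ring. C6-C7 rises to a double bond in the alkene, and O2-C3 rises to a double bond in carbon dioxide.

The forecaster reasoned that the substitution at C7 would govern how the two bonds part. It reasoned that the ethyl and cyclopropyl groups would both donate electron density to C7. The cyclopropyl group in particular should stabilise developing positive charge. The forecaster expected C7-O2 to stretch furthest, and it expected C6-C3 to stretch less. The forecaster judged that this stabilisation should lower the barrier noticeably against an unsubstituted four-membered lactone. The forecaster argued that two sigma bonds would have to break before the new pi bonds were complete, and it argued that this should keep a real barrier in place. The forecaster pictured both ring bonds as partly broken at the saddle point, and it pictured the new carbon-carbon double bond as only partly contracted. It concluded that the transition state would be central.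

Which quantities can be set against those expectations? There are three: the height of the barrier, the lengths of the two breaking bonds, and the position of the saddle point along the path. The discussion stays with this one step.

How high is the climb? Unless something else is named, an energy here is an electronic energy at PBE0-D3(BJ)/def2-SVP on geometries from B3LYP-D3(BJ)/def2-SVP in the gas phase, and a barrier is counted from the reactant at its lowest located minimum. For the balance of the whole step, the calculation gives a reaction energy in electronic energy between the separate, relaxed molecules of the two sides at PBE0-D3(BJ)/def2-SVP//B3LYP-D3(BJ)/def2-SVP in the gas phase that comes to 2.2 kcal/mol. For the climb itself, the computed result is a barrier of 36.4 kcal/mol in electronic energy above the reactant at its lowest located minimum at PBE0-D3(BJ)/def2-SVP//B3LYP-D3(BJ)/def2-SVP in the gas phase. The blind forecast of 34.0 kcal/mol for the barrier in electronic energy above the reactant at its lowest located minimum at PBE0-D3(BJ)/def2-SVP//B3LYP-D3(BJ)/def2-SVP in the gas phase lies 2.4 kcal/mol under the calculated value.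

The search for the top of the path ends on a structure with a single imaginary frequency of 646i cm-1, and the path runs in one stage. What, then, has happened to each ring bond there? The optimised structures have C6-C3 at 1.53 Å at the reactant end of the path and C6-C3 at 1.72 Å at the transition state. The forecast of 1.95 Å for C6-C3 is 0.23 Å longer than the calculated value. For the carbon-oxygen bond of the ring, the corresponding pair is C7-O2 at 1.49 Å at the reactant end of the path and C7-O2 at 2.26 Å at the transition state. The forecast of 2.20 Å for C7-O2 is 0.06 Å shorter than the calculated value and counts as a hit.

Lengths alone leave open how much bonding remains, and the electron distribution speaks to that. The bond orders are of Wiberg's kind, in the IAO basis and the charges are IAO charges, at B3LYP-D3(BJ)/def2-SVP. The two breaking bonds carry a C6-C3 bond order of 0.64 at the transition state and a C7-O2 bond order of 0.14. Alongside them stand a C6-C7 bond order of 1.19 and an O2-C3 bond order of 1.49. The oxygen of the ring has a charge of -0.37 e on O2 at the reactant end of the path and a charge of -0.55 e on O2 at the transition state. The carbonyl carbon has a charge of 0.53 e on C3 at the reactant end of the path and a charge of 0.56 e on C3 at the transition state.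

A separate measure comes from the vibration that carries the system over the top. Of the stretching of the two breaking bonds in the imaginary mode, C6-C3 makes up 65%, and of the stretching of the two breaking bonds in the imaginary mode, C7-O2 makes up 35%.

There remains the question of position along the path. C6-C3 has covered 32% of the way to its product bond order at the transition state, and C7-O2 has covered 84% of the way to its product bond order. C7-O2 is further along than C6-C3 at the transition state, and on average the two breaking bonds stand at 58% of their change in bond order at the transition state. The blind forecast that the transition state would be central holds: the saddle point is central. This step's reaction energy is better taken from ωB97M-V/def2-TZVP, which on the same geometries gives -3.9 kcal/mol. In electronic energy the step is therefore downhill, not uphill.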